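`ClC(Cl)(Cl)[C:6]([O:5][C@H:8](c1ccc(Br)cc1)[CH:7]=[CH2:4])=[NH:1]`

A trichloromethyl group sits on C6 and a para-bromophenyl group on C8 in the step drawn as `ClC(Cl)(Cl)[C:6]([O:5][C@H:8](c1ccc(Br)cc1)[CH:7]=[CH2:4])=[NH:1]>>ClC(Cl)(Cl)[C:6](=[O:5])[NH:1][CH2:4]/[CH:7]=[CH:8]/c1ccc(Br)cc1`. The step drawn here, read from left to right, is a [3,3]-sigmatropic rearrangement of an allylic imidate to an amide (the Overman type).

What is the molecule on the left? Its C6 has three partners: the carbon of the trichloromethyl group, O5 by a single bond and N1 by a double bond. N1 carries one hydrogen. O5 is bonded on its other side to C8, a stereocentre as drawn, which holds one hydrogen, the para-bromophenyl group and C7. C7 carries one hydrogen and is joined by a double bond to C4, a methylene end.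

What is the molecule on the right? It is an amide with a chain on its nitrogen: N1 carries one hydrogen and the methylene C4, then come C7 and C8, and the para-bromophenyl group stands on C8 at the end of the chain. The double bond of this chain is drawn trans, and C8 is no longer a stereocentre.

Which bonds are new and which are gone? N1-C4 forms and O5-C8 breaks. C6-O5 rises to a double bond and N1-C6 drops to a single bond. C8-C7 rises to a double bond and C7-C4 drops to a single bond.

What do the two ends of the chain carry on each side? On the left, the aryl end is bonded to oxygen and the methylene end has carbon and hydrogen as its partners. On the right, the aryl end has no bond to oxygen and the methylene end is bonded to nitrogen.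

The comparison is of electronic energies in the gas phase; one set of geometries, optimised at B3LYP-D3(BJ)/def2-SVP, serves both levels; a reaction energy is the difference between the reactant and the product, each at its lowest located minimum. This step's reaction energy is -24.0 kcal/mol at B3LYP-D3(BJ)/def2-SVP and -22.4 kcal/mol at B3LYP-D3(BJ)/def2-TZVP; the shift is +1.6 kcal/mol. Among the 279 steps counted for this class, shifts run from +0.6 kcal/mol to +2.5 kcal/mol in eight cases of ten, with a median of +1.6 kcal/mol; this step, one of those counted, lies inside that span. On a further step of the class, the estimate of the reaction energy at B3LYP-D3(BJ)/def2-TZVP is the value at B3LYP-D3(BJ)/def2-SVP plus 1.6 kcal/mol, usually to within 1.0 kcal/mol, that span's farthest reach from its median; the margin is on the shift between the two levels alone, not on how accurate either level is. On this step -24.0 kcal/mol plus 1.6 kcal/mol gives -22.4 kcal/mol, which is the value computed at B3LYP-D3(BJ)/def2-TZVP to the tenth.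

How often such an estimate holds was counted on some computed cases of the class; for further cases it may hold less often.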